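Read the groups at the reacting atoms straight off the drawing, `[H]/N=[CH:5]\[CH2:1]C1(C)CO1.C[OH:7]>>[H]/N=[CH:5]\[O:7]C.CC1([CH3:1])CO1`. You see that C5 is an imine carbon: it carries one hydrogen and a double bond to a nitrogen that bears a hydrogen of its own. Its neighbour C1 is a methylene group. The steps of one class all share one pattern of changing bonds between the same elements; in this step a carbon-hydrogen bond forms, a carbon-oxygen bond forms, a carbon-carbon bond breaks and a hydrogen-oxygen bond breaks; the members are steps that start from two molecules, taken from a public data set and computed anew. The class takes in which changing bonds share an atom and leaves out all else in a structure; in size the members go up to 10 non-hydrogen atoms.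

What are the two molecules? One is the imine, and its methylene C1 is joined to a carbon of an epoxide, a three-membered ring of two carbons and one oxygen. That ring carbon also bears a methyl group. The other molecule is methanol, where O7 carries a methyl group and H7. Which bonds change? Two break: C1-C5, the link between the imine carbon and the methylene, and H7-O7, the bond from the oxygen of methanol to its hydrogen. Two form: C5-O7 and C1-H7. And at the saddle point? There C1, H7, O7 and C5 form a ring of four atoms. What do you have on the right? Again two molecules: in one, C5 bears the methoxy group through O7; in the other, C1 bears the former H7 as a new methyl group, and the ring carbon now carries two methyl groups.

The two barriers are taken from the separated molecules; one level serves throughout, B3LYP-D3(BJ)/def2-SVP, for geometries and harmonic frequencies too; free energies are for ideal gases at 1 atm each, 298.15 K; in this class two molecules meet at the saddle point. To reach a free energy of activation the electronic barrier is corrected for zero-point energy, for thermal enthalpy and, through minus the temperature times its change, for entropy. A correction of +7.9 kcal/mol leads from this step's barrier of 69.8 kcal/mol in electronic energy to 77.7 kcal/mol in free energy. Two molecules become one unit at the saddle point, so free motion turns into vibration: the entropy term alone comes to +11.5 kcal/mol. 66 steps counted for the class: a median correction of +7.8 kcal/mol, four in five between +6.5 kcal/mol and +9.8 kcal/mol; this step's correction lies inside that range. An estimate for a further step of the class: its electronic barrier and 7.8 kcal/mol on top, give or take 2.0 kcal/mol; at least four counted steps in five bear that out. Here: 69.8 kcal/mol plus 7.8 kcal/mol makes 77.6 kcal/mol, against 77.7 kcal/mol computed: 0.1 kcal/mol apart, inside the margin. On the same geometries the more reliable ωB97M-V/def2-TZVP gives this step an electronic barrier of 79.4 kcal/mol.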